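The forecaster's first thought on seeing the structures went to the question of which atoms meet. The step as drawn is `[CH:4]#[N+:6][S-:2].c1cc([C:3]2=[CH:9]CCC2)ccn1>>c1cc([C@@:3]23CCC[C@@H:9]2[S:2][N:6]=[CH:4]3)ccn1`. The step drawn here, read from left to right, is a 1,3-dipolar cycloaddition of a nitrile sulfide to an alkene. Partner A is `[CH:4]#[N+:6][S-:2]`, which bears S2, C4 and N6, and partner B is `[CH:9]1=[C:3](c2ccncc2)CCC1`, which bears C3 and C9. In partner A, C4 carries one hydrogen and is joined to N6 by a triple bond, N6 bears a formal positive charge, and S2 at the other end bears a formal negative charge. In partner B, C3 and C9 are the two carbons of the double bond in a five-membered carbocycle. C3 also carries the pyridyl ring, and C9 carries one hydrogen. Two new bonds form, C4-C3 and S2-C9, while C3-C9 drops to a single bond and C4-N6 drops to a double bond. The product is a bicycle in which a five-membered ring holding sulfur and nitrogen is fused to the cyclopentane ring.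

From these drawings alone, the forecaster expected both new bonds to form in one transition state. The forecaster reasoned that the barrier would be set by the distortion needed to bend the linear dipole and to pyramidalize the alkene carbons. That cost should be offset by the stabilization from developing orbital overlap. The forecaster reasoned that S2-C9 would be the longer separation at the transition state, since bonds to sulfur were long. C4-C3 should then be the shorter of the two contacts. For the height of the barrier, the forecaster judged nitrile sulfides to be reactive dipoles and cyclopentenes to be reasonably good partners. The aryl group and the extra ring substitution at C3 should add some cost, and the pyridyl ring should be only weakly activating. The forecaster assumed that the complex of the partners would lie a little below the separated molecules, and the barrier was to be counted from that complex. The forecaster concluded that the dipole would be only partly bent at the saddle point and that the transition state should sit in the middle of the path.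

The calculation locates a saddle point with C4-C3 at 2.24 Å at the transition state. The forecast of 2.30 Å for C4-C3 was 0.06 Å too long, which counts as a hit. At the sulfur terminus, the optimised structure has S2-C9 at 2.74 Å. The forecast of 2.45 Å for S2-C9 was 0.29 Å too short. The path ends in the closed ring, with C4-C3 at 1.53 Å at the product end of the path and S2-C9 at 1.86 Å.

The bonding at the saddle point can be gauged from bond orders, and by bond order is meant the Wiberg bond order in the IAO basis, by charge the IAO charge, at B3LYP-D3(BJ)/def2-SVP. The two new contacts carry a bond order of 0.27 for C4-C3 at the transition state and a bond order of 0.27 for S2-C9. Inside the partners, the calculation assigns a bond order of 2.25 for C4-N6 and a bond order of 1.52 for C3-C9. The step has a synchronicity of 0.99 at the transition state, and the two forming bonds have made 28% of their change in bond order on average at the transition state. The blind forecast that the transition state would be central does not hold: the saddle point is early. Along the path the bonds change in one stage.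

For the energies of the step, energies are given in electronic energy at ωB97M-V/def2-TZVP//B3LYP-D3(BJ)/def2-SVP in the gas phase, unless something else is named, and a barrier is counted from the complex of the two partners. What does reshaping the two molecules cost? The electronic distortion energy of partner B at B3LYP-D3(BJ)/def2-SVP in the gas phase, 5.5 kcal/mol, is smaller than that of partner A, 15.0 kcal/mol. Set against this distortion is an electronic interaction energy of -17.9 kcal/mol between the two distorted partners at the transition state at B3LYP-D3(BJ)/def2-SVP in the gas phase. The step as a whole comes to a -44.3 kcal/mol reaction energy in electronic energy between the minima at the two ends of the path at ωB97M-V/def2-TZVP//B3LYP-D3(BJ)/def2-SVP in the gas phase. How high is the climb to the saddle point? One count gives a barrier of 2.7 kcal/mol in electronic energy above the separated molecules at B3LYP-D3(BJ)/def2-SVP in the gas phase. The count adopted for this step gives a barrier of 14.2 kcal/mol in electronic energy above the complex of the two partners at ωB97M-V/def2-TZVP//B3LYP-D3(BJ)/def2-SVP in the gas phase. The blind forecast of 13.0 kcal/mol for the barrier in electronic energy above the complex of the two partners at ωB97M-V/def2-TZVP//B3LYP-D3(BJ)/def2-SVP in the gas phase was 1.2 kcal/mol too low, which counts as a hit.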